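The ring in which the bonds change has five atoms, and the reaction as drawn names them: `C[Si](C)(C)C[N:8]=[N+:2]=[N-:9].C/[CH:1]=[CH:4]\C=O>>C[Si](C)(C)C[N:8]1[N:2]=[N:9][C@H:1](C)[C@@H:4]1C=O`. N8, N2 and N9 make up the azide chain, with N2 in the middle and the trimethylsilylmethyl group on N8. C4 bears the carbonyl group and C1 bears the methyl group.

Two bonds form, N8-C4 and N9-C1. N8-N2 drops to a single bond, and C4-C1 drops to a single bond. The step drawn here, read from left to right, is a 1,3-dipolar cycloaddition of an azide to an alkene.

How high is the barrier of this step, and does that question have one answer? Which kind of energy is meant, and from which point does the count start?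

A convention comes first: unless something else is named, barriers are counted from the separated molecules and given in electronic energy, in the gas phase, at ωB97M-V/def2-TZVP//B3LYP-D3(BJ)/def2-SVP. On this convention the calculation finds a barrier that comes to 17.1 kcal/mol above the separated molecules, in electronic energy at ωB97M-V/def2-TZVP//B3LYP-D3(BJ)/def2-SVP in the gas phase.

What happens as the terms beyond the electronic energy come in, one at a time? Zero-point energy brings a barrier that comes to 18.4 kcal/mol above the separated molecules, in electronic energy with zero-point energy at ωB97M-V/def2-TZVP//B3LYP-D3(BJ)/def2-SVP in the gas phase. The next kind, enthalpy, yields a barrier that comes to 17.7 kcal/mol above the separated molecules, in enthalpy at ωB97M-V/def2-TZVP//B3LYP-D3(BJ)/def2-SVP in the gas phase. Free energy with harmonic vibrations stands as a barrier that comes to 31.7 kcal/mol above the separated molecules, in free energy (harmonic, 1 atm) at ωB97M-V/def2-TZVP//B3LYP-D3(BJ)/def2-SVP in the gas phase. With the low modes treated after Grimme, the entry is a barrier that comes to 32.4 kcal/mol above the separated molecules, in free energy (low modes after Grimme, 1 atm) at ωB97M-V/def2-TZVP//B3LYP-D3(BJ)/def2-SVP in the gas phase.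

One choice remains for a free energy. A standard state fixes the concentration at which each dissolved species is counted, and that choice enters the free energy of every molecule. The harmonic treatment on the molar standard state yields a barrier that comes to 29.8 kcal/mol above the separated molecules, in free energy (harmonic, 1 M) at ωB97M-V/def2-TZVP//B3LYP-D3(BJ)/def2-SVP in the gas phase. The same standard state with low modes after Grimme yields a barrier that comes to 30.5 kcal/mol above the separated molecules, in free energy (low modes after Grimme, 1 M) at ωB97M-V/def2-TZVP//B3LYP-D3(BJ)/def2-SVP in the gas phase.

Where else can the count start? The two partners form a complex at the reactant end of the path. Taken from that complex, the count yields a barrier that comes to 23.7 kcal/mol above the complex of the two partners, in electronic energy at ωB97M-V/def2-TZVP//B3LYP-D3(BJ)/def2-SVP in the gas phase. The same zero in free energy brings a barrier that comes to 27.6 kcal/mol above the complex of the two partners, in free energy (harmonic, 1 M) at ωB97M-V/def2-TZVP//B3LYP-D3(BJ)/def2-SVP in the gas phase. How far apart do the two zeros lie? Counted from the complex of the two partners the barrier in electronic energy at B3LYP-D3(BJ)/def2-SVP in the gas phase is 8.6 kcal/mol higher than counted from the separated molecules. One caution: in a basis of this size each partner borrows the other's basis functions once the two are close, which lowers the complex and the transition state by a few kcal/mol against the separated molecules (basis-set superposition).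

Where does the step lead? The step has a -17.2 kcal/mol reaction energy between the minima at the two ends of the path, in electronic energy at B3LYP-D3(BJ)/def2-SVP in the gas phase. The calculation gives a -24.8 kcal/mol reaction energy between the minima at the two ends of the path, in electronic energy at ωB97M-V/def2-TZVP//B3LYP-D3(BJ)/def2-SVP in the gas phase.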